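`[O:4]=[C:1]([NH:2][c:6]1c2c(ccc(c2)NC(Nc2cccc(c2C)Cl)=O)nc(c1)C)[CH2:5]N1CCN(C)CC1`

We begin with the rings on the board: a quinoline bearing a methyl group, a phenyl ring bearing a chlorine and a methyl group and tied to the quinoline through a urea, and a piperazine with a methyl group on its far nitrogen. The piperazine hangs from the methylene C5, and C5 sits on the carbonyl carbon C1 of an amide whose nitrogen N2 is attached to the quinoline carbon C6.

`[O:4]=[C:1]([NH:2][c:6]1c2c(ccc(c2)NC(Nc2cccc(c2C)Cl)=O)nc(c1)C)[CH2:5]N1CCN(C)CC1`

The moving part is C1-N2, and N2 carries H2 as its third substituent. What happens here is a rotation around the carbon-nitrogen bond in an N-aryl amide. The carbonyl oxygen O4 stays on C1 throughout, and nothing in the rings or the urea takes part in the bond changes, for none occur. The structures and energies are those of a neural network potential named OrbMol v2.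

Given the structures, the kind of step and a remark on the starting form, and no number, the forecaster read the start as the less favoured cis amide, with the quinoline carbon C6 next to the methylene C5. The end was taken as the ordinary trans arrangement, and the forecaster judged the step downhill, since anilide-type amides tended to prefer that form. That preference was thought to grow: H2 could lean towards the piperazine nitrogen on C5, the aryl ring shed its crowding against the methylene and piperazine and could place a ring hydrogen near O4, and the start had to turn the quinoline, held back by its peri hydrogen, well out of the amide plane. For the barrier, the forecaster reasoned that rotation broke the donation of the nitrogen lone pair into the carbonyl. The aryl group already competed for that pair and the electron-poor quinoline position competed further, so the amide link was judged weaker than in an alkyl amide, and the climb from the higher-lying start shorter still. At the transition state, nitrogen was pictured as pyramidalising while the bond gave up its double-bond character and stretched.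

Now we turn to the calculation and follow the atoms around the amide. The side of O4 is held by H2 in the first minimum and by C6 in the second minimum. In the first minimum the dihedral angle O4-C1-N2-H2 is about 10°, at the transition state 76°, in the second minimum about 180°. The torsion O4-C1-N2-C6 goes from about -160° through -63° in the transition state to about 0°. At the transition state both groups on N2 lean toward O4, one on each face of the carbonyl plane. Only one of the two paths over the top was followed. Now we look over at the quinoline, attached through C6. A turn about C6-N2 comes with the motion. Next we read the bonds at C1. C1-N2 moves from 1.38 Å in the first minimum to 1.45 Å in the transition structure and to 1.38 Å in the second minimum. The forecast of 1.44 Å for the axis at the transition state was 0.01 Å too short. C1-O4 measures 1.20 Å at the saddle point, against 1.21 Å in the first minimum and 1.21 Å in the second minimum. C1-C5 goes from 1.53 Å in the first minimum to 1.51 Å in the transition structure and to 1.53 Å in the second minimum. We finish the geometry at the nitrogen itself. The angle sum at N2 reads about 345° at the saddle point, against 360° in the first minimum and 360° in the second minimum.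

Then we write the energies on the board. Gas-phase electronic energy is meant, measured from the starting form. The amide turns over an 8.7 kcal/mol barrier. A single starting conformer lies behind the barrier. Counted from the start, the final form is 5.1 kcal/mol lower. That leaves a barrier of 13.8 kcal/mol for the way back. OrbMol v2 imitates ωB97M-V with def2-TZVPD. With these in hand, we go back to the forecast. The guess for the barrier, 13.0 kcal/mol, turned out 4.3 kcal/mol too high. The guess of -4.5 kcal/mol for end minus start came out 0.6 kcal/mol too high.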